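`C[C:1]([O:2][CH2:8][C:7](c1ccccc1Cl)=[CH2:5])=[S:3]`

Start with the bonds that have to be made and broken, S3-C5 and O2-C8, in this reaction: `C[C:1]([O:2][CH2:8][C:7](c1ccccc1Cl)=[CH2:5])=[S:3]>>C[C:1](=[O:2])[S:3][CH2:5][C:7](c1ccccc1Cl)=[CH2:8]`. Read the left side with me. C1 carries a methyl group, a double bond to S3 and a single bond to O2. O2 is joined to the methylene carbon C8, and C8 to C7, which bears the chlorinated benzene ring and a double bond to the methylene end C5. What has to happen? S3-C5 forms and O2-C8 breaks. C1-O2 rises to a double bond and S3-C1 drops to a single bond. At the other end, C8-C7 rises to a double bond and C7-C5 drops to a single bond. Now count the atoms involved: S3, C1, O2, C8, C7 and C5, six of them, closing into a ring. As drawn, from left to right, this step is a concerted [3,3] rearrangement of an O-allylic thiono compound to the S-allylic thiolo compound. In the optimised saddle point, that ring is a chair: the six atoms lie roughly as in the chair form of cyclohexane, not as in its boat form.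

Now to the word barrier. How high is this saddle point, counted from where, and in which kind of energy? What becomes of that height when the same structures go to another level? Let us fix the terms: what follows is electronic energy at ωB97M-V/def2-TZVP on geometries from B3LYP-D3(BJ)/def2-SVP in the gas phase wherever nothing else is named, with each barrier counted from the reactant at its lowest located minimum. The climb to the saddle point then comes out in the calculation as a barrier of 33.7 kcal/mol in electronic energy above the reactant at its lowest located minimum at ωB97M-V/def2-TZVP//B3LYP-D3(BJ)/def2-SVP in the gas phase.

What do you get on the same geometries from the other levels? With the saddle point and the minima on both sides kept as optimised at B3LYP-D3(BJ)/def2-SVP, the barrier in electronic energy above the reactant at its lowest located minimum in the gas phase comes to 29.0 kcal/mol at B3LYP-D3(BJ)/def2-SVP, 34.3 kcal/mol at M06-2X/def2-TZVP, 33.8 kcal/mol at ωB97X-D/def2-TZVP and 33.7 kcal/mol at ωB97M-V/def2-TZVP. And what is each shift against the level of the geometries themselves? In electronic energy in the gas phase, the change from B3LYP-D3(BJ)/def2-SVP to M06-2X/def2-TZVP//B3LYP-D3(BJ)/def2-SVP raises the barrier, counted from the reactant at its lowest located minimum, by 5.3 kcal/mol. Likewise, in electronic energy in the gas phase, the change from B3LYP-D3(BJ)/def2-SVP to ωB97X-D/def2-TZVP//B3LYP-D3(BJ)/def2-SVP raises the barrier, counted from the reactant at its lowest located minimum, by 4.8 kcal/mol.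

Where does the step lead? The path ends with a reaction energy of -12.9 kcal/mol in electronic energy between the minima at the two ends of the path at ωB97M-V/def2-TZVP//B3LYP-D3(BJ)/def2-SVP in the gas phase. The same two minima show a reaction energy of -11.6 kcal/mol in electronic energy between the minima at the two ends of the path at B3LYP-D3(BJ)/def2-SVP in the gas phase.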